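The bonds to make and break, named by their atom labels, can be read from this drawing: `CC(=O)/[CH:1]=[C:5](/[C:4]#N)[NH2:8]>>CC(=O)[CH:1]([C:4]#N)[C-:5]=[NH2+:8]`. The bonds that change in this step: a carbon-carbon bond forms, a carbon-carbon bond breaks, a carbon-nitrogen single bond becomes a double bond and a carbon-carbon double bond becomes a single bond; the members of its class, steps that start from one molecule, drawn from a public data set and recomputed here, share this pattern. The sorting looks at the changing bonds and at which of them share an atom, at nothing beyond in the molecule; the members hold up to 10 non-hydrogen atoms. C1-C4 is the bond to make and C5-C4 is the bond to break. Four labelled atoms take part: C1 and C5 of the carbon-carbon double bond, C4 of the cyano group and N8 of the amino group. The starting molecule is an open chain with no ring. C1 bears one hydrogen and an acetyl group, and a double bond joins it to C5. C5 bears the amino group, N8 with its two hydrogens, and the cyano group, in which C4 is triple-bonded to an unlabelled nitrogen. As drawn, the amino group stands on the same side of the double bond as the acetyl group, and the cyano group stands across from the acetyl group. In the step, C1-C4 forms, C5-C4 breaks, C5-C1 drops to a single bond and C5-N8 rises to a double bond. In the product, C1 is a saturated carbon bearing the acetyl group, the cyano group and one hydrogen. C5 is bonded to C1 and N8 alone and bears a formal negative charge, while N8 bears a formal positive charge. In this class one molecule passes through the saddle point; its barriers here are measured from the minimum at the reactant end of the path, at B3LYP-D3(BJ)/def2-SVP, gas phase, on that level's own geometries and harmonic frequencies. A barrier with zero-point energy is the electronic barrier plus the change in the energy that vibrations retain at absolute zero. A correction of -1.6 kcal/mol leads from this step's barrier of 75.6 kcal/mol in electronic energy to 74.0 kcal/mol with zero-point energy. Counted over 110 of the class's steps, the correction has a median of -2.0 kcal/mol; the middle four fifths reach from -2.6 kcal/mol to -1.6 kcal/mol; the step told here lies at the upper end of that range. On a further step of the class take 2.0 kcal/mol off the electronic barrier and keep a margin of 0.6 kcal/mol: that held in at least four of five counted steps. Applied here the rule yields 73.6 kcal/mol, the calculation 74.0 kcal/mol; that leaves 0.4 kcal/mol, which is inside the margin.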